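What is "the barrier" of this step, when several different numbers can all be quoted for it?

All of those numbers belong to one saddle point, so let us begin with the step itself, as drawn: `C[Se@:4](=[O:8])[CH2:1]/[CH:7]=[CH:3]/C=O>>C[Se:4][O:8][C@H:3](C=O)[CH:7]=[CH2:1]`. Se4 carries a methyl group and O8, and it is bonded to C1, a methylene carbon. C1 sits next to C7, C7 is double-bonded to C3, and C3 bears the aldehyde group.

As drawn, from left to right, this step is a [2,3]-sigmatropic rearrangement of an allylic sulfoxide or selenoxide (the Mislow-Evans type).

C3-O8 forms and C1-Se4 breaks. C7-C1 rises to a double bond, while C3-C7 and Se4-O8 each drop to a single bond. At the transition state the reacting atoms form a ring of five atoms, with the aldehyde carbonyl group s-cis to the reacting C3-C7 double bond.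

What should one look for in these structures? The forecaster reasoned that the aldehyde would stabilise the reactant through conjugation. The forecaster argued that this conjugation would be lost once C3 bonds to O8. The forecaster thought that C3 would be a reluctant partner for the oxygen. A weak carbon-selenium bond giving way to a strong carbon-oxygen bond should still release energy. The aldehyde should raise the barrier slightly and should reduce the energy released.

Now we need a convention. Energies are given in electronic energy at ωB97M-V/def2-TZVP//B3LYP-D3(BJ)/def2-SVP in the gas phase and a barrier is counted from the minimum at the reactant end of the path, unless something else is named.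

Climbing to the saddle point takes a barrier that comes to 17.6 kcal/mol above the minimum at the reactant end of the path, in electronic energy at ωB97M-V/def2-TZVP//B3LYP-D3(BJ)/def2-SVP in the gas phase. The blind forecast of 15.0 kcal/mol for the barrier in electronic energy above the minimum at the reactant end of the path at ωB97M-V/def2-TZVP//B3LYP-D3(BJ)/def2-SVP in the gas phase was 2.6 kcal/mol too low.

That is the bare electronic figure, and the kind of energy can now be changed step by step. With zero-point energy included, the climb is a barrier that comes to 17.0 kcal/mol above the minimum at the reactant end of the path, in electronic energy with zero-point energy at ωB97M-V/def2-TZVP//B3LYP-D3(BJ)/def2-SVP in the gas phase. In enthalpy we reach a barrier that comes to 16.7 kcal/mol above the minimum at the reactant end of the path, in enthalpy at ωB97M-V/def2-TZVP//B3LYP-D3(BJ)/def2-SVP in the gas phase. Harmonic free energy brings a barrier that comes to 17.7 kcal/mol above the minimum at the reactant end of the path, in free energy (harmonic, 1 atm) at ωB97M-V/def2-TZVP//B3LYP-D3(BJ)/def2-SVP in the gas phase. Treating the low modes after Grimme, we arrive at a barrier that comes to 17.4 kcal/mol above the minimum at the reactant end of the path, in free energy (low modes after Grimme, 1 atm) at ωB97M-V/def2-TZVP//B3LYP-D3(BJ)/def2-SVP in the gas phase.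

For a dissolved species, the standard state is the reference concentration at which its free energy is quoted. On that footing the harmonic treatment yields a barrier that comes to 17.7 kcal/mol above the minimum at the reactant end of the path, in free energy (harmonic, 1 M) at ωB97M-V/def2-TZVP//B3LYP-D3(BJ)/def2-SVP in the gas phase. The low-mode treatment yields a barrier that comes to 17.4 kcal/mol above the minimum at the reactant end of the path, in free energy (low modes after Grimme, 1 M) at ωB97M-V/def2-TZVP//B3LYP-D3(BJ)/def2-SVP in the gas phase.

Now keep the structures fixed and vary the method alone. On the geometries optimised at B3LYP-D3(BJ)/def2-SVP, the saddle point's and those of the minima on both sides, the barrier in electronic energy above the minimum at the reactant end of the path in the gas phase comes to 8.7 kcal/mol at B3LYP-D3(BJ)/def2-SVP, 14.3 kcal/mol at M06-2X/6-31G(d), 12.1 kcal/mol at PBE0-D3(BJ)/def2-SVP, 15.2 kcal/mol at PBE0-D3(BJ)/def2-TZVP and 17.6 kcal/mol at ωB97M-V/def2-TZVP.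

Each of these can also be set beside the method that produced the geometries. With B3LYP-D3(BJ)/def2-SVP as the reference, M06-2X/6-31G(d)//B3LYP-D3(BJ)/def2-SVP gives a barrier, counted from the minimum at the reactant end of the path, that is 5.6 kcal/mol higher, in electronic energy in the gas phase. Next in the comparison, with B3LYP-D3(BJ)/def2-SVP as the reference, PBE0-D3(BJ)/def2-SVP//B3LYP-D3(BJ)/def2-SVP gives a barrier, counted from the minimum at the reactant end of the path, that is 3.4 kcal/mol higher, in electronic energy in the gas phase. Finally, with B3LYP-D3(BJ)/def2-SVP as the reference, PBE0-D3(BJ)/def2-TZVP//B3LYP-D3(BJ)/def2-SVP gives a barrier, counted from the minimum at the reactant end of the path, that is 6.5 kcal/mol higher, in electronic energy in the gas phase.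

That leaves the far end of the path, where O8 sits on C3. The calculation reports a -11.8 kcal/mol reaction energy between the minima at the two ends of the path, in electronic energy at B3LYP-D3(BJ)/def2-SVP in the gas phase. The step also carries a -10.8 kcal/mol reaction energy between the minima at the two ends of the path, in electronic energy at ωB97M-V/def2-TZVP//B3LYP-D3(BJ)/def2-SVP in the gas phase. The blind forecast of -12.0 kcal/mol for the reaction energy in electronic energy between the minima at the two ends of the path at ωB97M-V/def2-TZVP//B3LYP-D3(BJ)/def2-SVP in the gas phase was 1.2 kcal/mol too low, which counts as a hit.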